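`C[C:8](=O)[N:7](C)/[CH:9]=[N:2]/Cc1ccccc1`

One bond has to be made, C8-N2, and one has to be broken, C8-N7, in the reaction `C[C:8](=O)[N:7](C)/[CH:9]=[N:2]/Cc1ccccc1>>C[C:8](=O)[N:2](Cc1ccccc1)/[CH:9]=[N:7]/C`. C8 is the carbonyl carbon of an acetyl group. In the reactant it is bonded to N7, which also carries a methyl group and is joined by a single bond to C9. C9 bears one hydrogen and a double bond to N2, and N2 carries a benzyl group. N2 and N7 are both bonded to C9, so the three atoms form a nitrogen-carbon-nitrogen chain, with the acetyl group attached at one end of it. In the product the acetyl group is attached at the other end: C8 is bonded to N2, which keeps its benzyl group, and C9 has its double bond to N7, which keeps its methyl group. The step is therefore a transfer of the acetyl group from one nitrogen to the other across C9. The two carbon-nitrogen bonds at C9 exchange roles as well: N7-C9 rises to a double bond and C9-N2 drops to a single bond. Read atom by atom, N7 goes from an amide nitrogen to an imine nitrogen, and N2 goes from an imine nitrogen to an amide nitrogen. C9 keeps its hydrogen and stays bonded to both nitrogens, and C8 keeps its oxygen and its methyl group. The phenyl ring and the methylene of the benzyl group carry no changing bond. Both structures are neutral as drawn, with no formal charge on any atom. Drawn side by side, they have the same skeleton with methyl and benzyl exchanged. One question remains: how high is the barrier to this transfer? Energies are electronic, at B3LYP-D3(BJ)/def2-SVP; the barrier is counted from the minimum at the reactant end of the path; each number in a solvent rests on single points at the gas-phase geometries and is set against the gas phase; 0.5 kcal/mol or less counts as about the same. The calculation finds a barrier of 37.2 kcal/mol in the gas phase. In acetonitrile the conductor-like model lowers the barrier by 2.6 kcal/mol and SMD lowers it by 2.1 kcal/mol. In toluene the conductor-like model lowers the barrier by 1.4 kcal/mol and SMD lowers it by 0.8 kcal/mol. In the conductor-like model the barrier comes out 1.2 kcal/mol lower in acetonitrile than in toluene. By charge is meant the IAO charge. The labelled atoms are the carbonyl carbon C8 of the acetyl group, the methyl-bearing nitrogen N7, the benzyl-bearing nitrogen N2 and the carbon C9 that links the two nitrogens; at these atoms C8-N2 forms, C8-N7 breaks, N7-C9 rises to a double bond and C9-N2 drops to a single bond. The labelled atoms bear about as much charge, whatever its sign, at the transition state as at the reactant end of the path. In every 100 steps computed alike whose labelled atoms bear about as much charge, signs aside, at the transition state, acetonitrile in the conductor-like model lowers the barrier in 46, raises it in 18 and leaves it about the same in 36: this step belongs to the 46 with the lower barrier; in SMD acetonitrile lowers this step's barrier.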